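Notes to self on `COC(=O)O[C:4]([CH2:7][CH2:9][CH:5]=[CH2:1])=[CH2:2]>>COC(=O)O[C:4](=[CH2:7])[CH2:2][CH2:1][CH:5]=[CH2:9]`. Start with what is drawn. The reactant `C=CCCC(=C)OC(=O)OC` is an open chain of six reacting carbons: C1, C5, C9, C7, C4, C2. C1 and C2 are the two terminal methylene ends. C9 and C7 are the two saturated methylene carbons in the middle of the chain. C5 carries only a hydrogen. C4 carries the oxygen of the methyl carbonate group, and that is the only substituent on the six reacting atoms. The carbonyl and the methoxy group lie further out and change no bond.

Bond bookkeeping from the drawing. C1-C2 forms. C9-C7 breaks. C5-C9 rises to a double bond, and C7-C4 rises to a double bond. C1-C5 drops to a single bond, and C4-C2 drops to a single bond. The product `C=CCCC(=C)OC(=O)OC` is the same compound as the reactant, with the labels permuted. In the transition state the reacting atoms form a ring of six atoms, in the boat shape.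

What would one expect with only the structures at hand? The forecaster reasoned that a pericyclic shift of this kind should pass over a single transition state with no intermediate, so the path should run in one stage. Since the two ends are the same compound and equal in energy, the transition state was expected to be central. The forecaster thought that breaking and forming should run almost side by side, and it reasoned that the donor oxygen on C4 would loosen the breaking bond a little, so C9-C7 should change before C1-C2. For the height, the forecaster argued that the boat should be the costlier shape for the ring. It reasoned that an oxygen lone pair on an internal carbon should bring the barrier down, but it thought that a carbonate oxygen would be a weak donor because its lone pair is shared with the carbonyl. The lowering relative to the unsubstituted parent was therefore expected to be small.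

Now the path itself, from the reactant end. Two conventions to fix: what follows is electronic energy at B3LYP-D3(BJ)/def2-SVP in the gas phase wherever nothing else is named, with each barrier counted from the minimum at the reactant end of the path. Also, by bond order is meant the Wiberg bond order in the IAO basis, by charge the IAO charge.

At the start of the stretch the things to look at are the gap between the methylene ends and the middle bond of the chain: at 4% of the stretch of the path in which the bonds change the electronic energy at B3LYP-D3(BJ)/def2-SVP in the gas phase is 18.4 kcal/mol above the minimum at the reactant end of the path, with C1-C2 at 2.58 Å (bond order 0.05), C9-C7 at 1.65 Å (0.91).

Where is the top? The transition state comes at 49% of the stretch of the path in which the bonds change. On its position, the blind forecast that the transition state would be central holds: judged by how far the bond changes have come, the transition state is central. At the saddle point the calculation finds a barrier of 38.9 kcal/mol in electronic energy above the minimum at the reactant end of the path at B3LYP-D3(BJ)/def2-SVP in the gas phase. The single point on the same geometry comes out as a barrier of 44.7 kcal/mol in electronic energy above the minimum at the reactant end of the path at ωB97M-V/def2-TZVP//B3LYP-D3(BJ)/def2-SVP in the gas phase. As for the height, the blind forecast of 38.0 kcal/mol for the barrier in electronic energy above the minimum at the reactant end of the path at B3LYP-D3(BJ)/def2-SVP in the gas phase lies 0.9 kcal/mol under the calculated value and counts as a hit.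

Past the top, look at the same two bonds again: at 75% of the stretch of the path in which the bonds change the electronic energy at B3LYP-D3(BJ)/def2-SVP in the gas phase is 29.8 kcal/mol above the minimum at the reactant end of the path, with C1-C2 at 1.85 Å (bond order 0.78), C9-C7 at 2.40 Å (0.14).

How are the two sigma changes placed within the stretch? C9-C7 reaches half of its change at 46% of the stretch of the path in which the bonds change, and C1-C2 reaches half of its change at 53% of that stretch. Now the sequence. The blind forecast that C9-C7 would change before C1-C2 along the path has the numbers leaning in its favour: they put C9-C7 ahead, though not by enough on every measure for a firm call. The forecast that the path would run in one stage holds: along the path the bonds change in one stage.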